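Study notes on one hydrogen move. What the forecaster could see: the structures, the bonds that change, the level and the medium. What it could not see: any number from the calculation. The step as drawn: `CO/C=C(C)/[CH:6]=[CH:5]\[CH:1]=[CH:8]/[CH3:3]>>CO/C=C(\C)[CH2:6]/[CH:5]=[CH:1]\[CH:8]=[CH2:3]`. The step drawn here, read from left to right, is a [1,5]-sigmatropic hydrogen shift.

Reading the drawing: C3 is the methyl end of the chain C3, C8, C1, C5, C6, and the reactant has double bonds at C8-C1 and C5-C6. C6 carries a carbon bearing a methyl group, and that carbon is double-bonded to a carbon with a methoxy group. The H3-C3 bond breaks and H3-C6 forms. C3-C8 and C1-C5 rise to a double bond, while C8-C1 and C5-C6 drop to a single bond. In the product C6 carries two hydrogens and C3 is a methylene end.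

The forecaster pictured one conjugated chain in the reactant, from the methoxy-bearing carbon through to C8. It expected the product to lose that conjugation with C6 turned tetrahedral. That loss should make the step cost energy and should push the barrier up. The electron-rich end at C6 was thought to stabilise the delocalised transition state a little. The forecaster judged that this would partly offset the penalty when it settled on one figure for the barrier. The forecaster pictured H3 close to midway between C3 and C6 with both partial bonds stretched. The forecaster reasoned that a step costing energy should leave H3-C3 a bit longer than H3-C6. The forecaster concluded that this small asymmetry would still give a central transition state.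

Now the calculation. What follows is electronic energy at ωB97M-V/def2-TZVP on geometries from B3LYP-D3(BJ)/def2-SVP in the gas phase wherever nothing else is named, with each barrier counted from the reactant at its lowest located minimum. Between the two ends of the step it gives a reaction energy in electronic energy between the separate, relaxed molecules of the two sides at ωB97M-V/def2-TZVP//B3LYP-D3(BJ)/def2-SVP in the gas phase that comes to 2.8 kcal/mol. Next comes the climb to the saddle point, with a barrier of 40.0 kcal/mol in electronic energy above the reactant at its lowest located minimum at ωB97M-V/def2-TZVP//B3LYP-D3(BJ)/def2-SVP in the gas phase. The blind forecast of 36.0 kcal/mol for the barrier in electronic energy above the reactant at its lowest located minimum at ωB97M-V/def2-TZVP//B3LYP-D3(BJ)/def2-SVP in the gas phase was 4.0 kcal/mol too low.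

The hydrogen's bond on the C3 side starts from H3-C3 at 1.10 Å at the reactant end of the path. At the saddle point the optimised structure has H3-C3 at 1.44 Å at the transition state. The forecast of 1.44 Å for H3-C3 was exactly right, which counts as a hit. The other partner is C6, and the same structure has H3-C6 at 1.45 Å. The forecast of 1.38 Å for H3-C6 was 0.07 Å too short, which counts as a hit. The product end then has H3-C6 at 1.11 Å at the product end of the path.

Now the bonding. Bond orders are Wiberg bond orders in the IAO basis and charges are IAO charges, at B3LYP-D3(BJ)/def2-SVP. The path has a single stage, and along the path H3-C3 and H3-C6 change together. The two bonds to the moving hydrogen carry a bond order of 0.45 for H3-C6 at the transition state and a bond order of 0.46 for H3-C3. On the chain, the bonds that end up double carry a bond order of 1.41 for C3-C8 and a bond order of 1.51 for C1-C5. Those that end up single carry a bond order of 1.41 for C8-C1 and a bond order of 1.30 for C5-C6. In terms of progress, H3-C3 has made 52% of its change in bond order, and H3-C6 has made 48% of its change in bond order. The two forming and breaking bonds have made 50% of their change in bond order on average, with a synchronicity of 0.96 at the transition state. H3-C3 and H3-C6 are about equally far along at the transition state. As to the look of the saddle point, the blind forecast that the transition state would be central holds: the saddle point is central.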